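`[CH2:4]=[CH:1][CH:7]=[CH2:3].C[C:8](C=O)=[CH2:5]>>C[C@@:8]1(C=O)[CH2:3][CH:7]=[CH:1][CH2:4][CH2:5]1` and `[CH2:4]=[CH:1][CH:7]=[CH2:3].CC(=O)[C:8](C)=[CH2:5]>>CC(=O)[C@:8]1(C)[CH2:3][CH:7]=[CH:1][CH2:4][CH2:5]1`

The pair shown is made of two reactions of a single class: from left to right as drawn, a Diels-Alder reaction each time.

In both reactions the left-hand side holds butadiene, with double bonds C4-C1 and C7-C3, and a second molecule whose double bond C5-C8 joins a methylene end, C5, to C8, a carbon that also carries a methyl group. The right-hand side of each reaction is a single molecule with a six-membered carbon ring that runs C8, C3, C7, C1, C4, C5. Two bonds form, C4-C5 and C3-C8: these are the bonds that the right-hand side has and the left-hand side lacks. C4-C1, C7-C3 and C5-C8 each drop to a single bond, and C1-C7 rises to a double bond. The group that is changed is the carbonyl group on C8: the formyl member carries a formyl group there, the acetyl member an acetyl group. On the left-hand side this group stands on C8, an atom of the double bond C5-C8. On the right-hand side it stands on the same atom, now a ring carbon bonded to C3 and C5. On both sides, then, it sits directly on an atom whose bonds change.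

What is compared throughout is the reaction energy at B3LYP-D3(BJ)/def2-SVP in the gas phase; the same structures, optimised at B3LYP-D3(BJ)/def2-SVP, are used for both kinds of energy, and the harmonic frequencies come from that level; lower means further towards the negative; at 1.0 kcal/mol or less apart, two reaction energies are too close to call; both reaction energies are defined alike: the difference between the separate, relaxed molecules of the two sides, with the left-hand side subtracted; each free energy is that of ideal gases at 1 atm and 298.15 K; two molecules end as one in both reactions: translation and rotation are given up for vibration, a loss of entropy that the free energy counts and the electronic energy does not.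

The formyl member's reaction energy in electronic energy amounts to -41.5 kcal/mol, the acetyl member's to -42.7 kcal/mol: the acetyl member is lower in reaction energy by 1.2 kcal/mol.

In free energy the reaction energy of the formyl member is -22.9 kcal/mol and that of the acetyl member -23.6 kcal/mol: too close to call, the difference being 0.7 kcal/mol.

The difference, the acetyl member's reaction energy less the formyl member's, is itself a reaction energy: that of a formal exchange, the acetyl member's reaction run forwards and the formyl member's run backwards.

Between electronic energy and free energy the shifts in reaction energy are +18.6 kcal/mol for the formyl member, +19.1 kcal/mol for the acetyl member; the difference reads -1.2 kcal/mol in electronic energy and -0.7 kcal/mol in free energy and so changes by 0.5 kcal/mol.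

The count for this class covers 3,577 pairs built from 3,821 reactions: a pair's difference changes by a median of 0.4 kcal/mol, against 18.9 kcal/mol for a reaction energy alone, both as sizes; in eight pairs out of ten the change is 0.8 kcal/mol or less; ranking is possible in electronic energy for 2,301 pairs: in free energy the ranking comes out the same in 2,071, opposite in none, too close to call in 230; this pair was itself counted.

In the case of one more pair from this class, the difference in electronic energy is kept as the estimate in free energy, with 0.8 kcal/mol either way covering eight cases out of ten; of the 2,301 ranked pairs the ranking survives in 2,071; for a single reaction energy the median shift is 18.9 kcal/mol, two times the difference's 0.4 kcal/mol or more; the accuracy of the harmonic treatment is not what these counts test.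

In this pair the difference changes by 0.5 kcal/mol, within the rule's 0.8 kcal/mol; and a ranking is possible in electronic energy (the acetyl member lower) but not in free energy.

How often such an estimate holds was counted on some computed cases of the class; for further cases it may hold less often.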